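How high is the barrier when a cyclic ketone takes up two hydrogens from an iridium complex? The drawing gives the step: `COc1cc2c(cc1OC)C[C:3](=[O:1])CC2.[IrH+:6]<-1<-2<-3<-4<-5(<-[cH-]6[cH]1[cH]2[cH]3[cH]46)[O:2]CC[NH:7]5C>>COc1cc2c(cc1OC)C[C@H:3]([OH:1])CC2.[Ir+:6]1<-2<-3<-4<-5([N:7](C)CC[O:2]1)<-[cH]1[cH-]5[cH]4[cH]2[cH]31`. The carbonyl carbon C3 lies in a six-membered ring fused to a benzene ring with two methoxy groups. The step is the reduction of a carbonyl group by an iridium hydride and the amine bound beside it. In the drawing C3-H6 and O1-H7 form while Ir6-H6 and N7-H7 break. Both geometries and energies stem from the neural network potential OrbMol v2. An arrow marks a ligand atom that lends electrons to the metal, and arrows from neighbouring carbons stand together for one side-on hold. At the start Ir6 bears cyclopentadienyl and an amino alkoxide. An ethane bridge links O2 and N7, N7 carries a methyl group and H7, and H6 sits on Ir6. The charges drawn on the metal and on its ring cancel, and the complex is neutral. The two molecules lie together as a single complex at the start and at the end.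

The forecaster had the structures, the type of step, the method and a remark on the start, and no number. The forecaster judged the metal saturated, with the ring, O2, N7 and H6 all in place, and reasoned that the ketone could react from outside the coordination sphere without first attaching to iridium. It expected a pre-associated pair at the start, with O1 hydrogen-bonded to H7 on N7. It reasoned that the electron-rich ring and the alkoxide made the hydride strongly donating while coordination acidified the amine proton, and it expected a concerted but uneven transfer in which H6 moved well toward C3 and H7 lagged. It judged the ketone fairly unhindered and the remote methoxy groups of little effect, and it expected a modest barrier, the hydrogen bond having already organised the pair. It reasoned that forming the alcohol was favourable but cost the metal its hydride, that donation from the deprotonated N7 and from O2 repaid much of this, and that the effects nearly cancelled, leaving the step slightly uphill. From that near balance the forecaster placed the saddle around the middle of the transfer, with Ir6-H6 modestly stretched and C3-H6 still well beyond a finished bond.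

OrbMol v2 approximates ωB97M-V/def2-TZVPD, and a small network trained at this level on like steps corrected the electronic energies. Zero-point energy is missing from the electronic energies, while a hydrogen moves in this step. The measure is gas-phase electronic energy, from the first minimum. The path passes a saddle point 23.5 kcal/mol above the start. One conformer and arrangement of the partners was followed, and a lower one is not ruled out. On the barrier the forecaster said 9.0 kcal/mol, which is 14.5 kcal/mol too low. The end lies 7.4 kcal/mol above the start, and the profile leaves 16.1 kcal/mol for the reverse step. For the end minus the start the forecast was 1.0 kcal/mol, 6.4 kcal/mol too low.

The hydride still bridges metal and carbon at the saddle point, nearer to carbon, while the proton is on the move. In the reactant form Ir6-H6 is 1.58 Å, at the transition state 1.83 Å. For Ir6-H6 in the transition structure the guess came to 1.72 Å, 0.11 Å too short. C3-H6 goes from 1.23 Å in the transition state to 1.10 Å in the product form. For C3-H6 at the transition state the forecast came to 1.50 Å, 0.27 Å too long. At the transition state the angle Ir6-H6-C3 comes to 154°. N7-H7 is 1.02 Å in the reactant form and 1.22 Å at the saddle point. In the product form O1-H7 comes to 0.97 Å. No length is given for O1-H7 at the saddle point, where the method is less certain. O1-C3 moves from 1.21 Å in the reactant form to 1.32 Å at the transition state and to 1.42 Å in the product form. Ir6-N7 passes from 2.14 Å in the reactant form to 2.08 Å at the saddle point and to 1.94 Å in the product form. Ir6-O2 comes to 2.02 Å at the saddle point, against 2.06 Å in the reactant form and 1.98 Å in the product form.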